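`C[C:4]1=[C:6](c2cccnc2)[C@@H:2]2CC[C@H:3]1[C:1]2=[O:8]`

Look at the carbonyl carbon with me. C1 carries O8 and has two ring neighbours, C2 and C3. C2 is bonded to C6, and C6 bears the pyridine ring. C3 is bonded to C4, and C4 bears the methyl group. C6 and C4 share a double bond, and a chain of two methylene groups links C2 to C3. So C1 spans a six-membered ring as a one-atom bridge.

Now take the whole step as drawn, with its labels: `C[C:4]1=[C:6](c2cccnc2)[C@@H:2]2CC[C@H:3]1[C:1]2=[O:8]>>C[C:4]1=[CH:3]CC[CH:2]=[C:6]1c1cccnc1.[C-:1]#[O+:8]`.

As drawn, from left to right, this step is a cheletropic loss of carbon monoxide from a cyclic ketone to a diene.

Which bonds change? C2-C1 breaks and C3-C1 breaks, and that releases C1 and O8 as a small molecule of their own. Inside the six-membered ring, C2-C6 rises to a double bond, C4-C3 rises to a double bond, and C6-C4 drops to a single bond. C1-O8 is drawn double on the left and triple on the right.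

What do you want to know about this step? How high is the saddle point, what is the reaction energy, and how far do those numbers differ from level to level? You also need to know where the structures come from. The saddle point and the minima on both sides were optimised at B3LYP-D3(BJ)/def2-SVP in the gas phase. Every other level you meet below is a single point on those structures.

What follows is electronic energy at B3LYP-D3(BJ)/def2-SVP in the gas phase, with each barrier counted from the reactant at its lowest located minimum, wherever nothing else is named.

Start at the geometry's own level. The calculation finds for this step a barrier that comes to 36.3 kcal/mol in electronic energy above the reactant at its lowest located minimum at B3LYP-D3(BJ)/def2-SVP in the gas phase. The two sides of the drawing are separated by a 13.8 kcal/mol reaction energy in electronic energy between the separate, relaxed molecules of the two sides at B3LYP-D3(BJ)/def2-SVP in the gas phase.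

What happens if you change the basis set alone? The saddle point now stands at a barrier that comes to 33.5 kcal/mol in electronic energy above the reactant at its lowest located minimum at B3LYP-D3(BJ)/def2-TZVP//B3LYP-D3(BJ)/def2-SVP in the gas phase. How far is that from the barrier you started with? Going from B3LYP-D3(BJ)/def2-SVP to B3LYP-D3(BJ)/def2-TZVP//B3LYP-D3(BJ)/def2-SVP, in electronic energy in the gas phase, lowers the barrier, counted from the reactant at its lowest located minimum, by 2.8 kcal/mol. For the whole step, this single point gives a 7.9 kcal/mol reaction energy in electronic energy between the separate, relaxed molecules of the two sides at B3LYP-D3(BJ)/def2-TZVP//B3LYP-D3(BJ)/def2-SVP in the gas phase.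

Now keep that basis set and change the functional. On the same structures, the step has a barrier that comes to 39.4 kcal/mol in electronic energy above the reactant at its lowest located minimum at ωB97M-V/def2-TZVP//B3LYP-D3(BJ)/def2-SVP in the gas phase. The two sides now stand apart by a 9.9 kcal/mol reaction energy in electronic energy between the separate, relaxed molecules of the two sides at ωB97M-V/def2-TZVP//B3LYP-D3(BJ)/def2-SVP in the gas phase. And the distance from the barrier you started with? Going from B3LYP-D3(BJ)/def2-SVP to ωB97M-V/def2-TZVP//B3LYP-D3(BJ)/def2-SVP, in electronic energy in the gas phase, raises the barrier, counted from the reactant at its lowest located minimum, by 3.1 kcal/mol.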